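`C[C:1](C)([CH:3]=O)[CH:9](N)[NH2:2]`

Bonds first. N2-C3 forms. C1-C3 breaks. C9-N2 breaks. C1-C9 rises to a double bond. That is the whole ledger, and I commit to it.

Now the structure, `C[C:1](C)([CH:3]=O)[CH:9](N)[NH2:2]`. C1 is quaternary and carries two methyl groups, the aldehyde carbon C3 and the carbon C9. C9 carries two amino groups, and one of them is N2. Then N2 and C3 both hang off the C1-C9 pair, one on each end. They swap their partners for each other. N2 takes C3 with its oxygen and leaves as `NC=O`. What remains of C1 and C9 is `C[C:1](C)=[CH:9]N`, with the other amino group still on C9.

At the saddle point the reacting atoms C1, C3, N2 and C9 form a ring of four atoms. The saddle point and the minima on both sides were optimised at B3LYP-D3(BJ)/def2-SVP; the other levels are single points on those geometries.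

My questions stand open. How high is the barrier at the level of the geometries? What do the other levels make of the same saddle point? How does the energy between the two end minima come out at each of them?

I fix the convention: what follows is electronic energy at B3LYP-D3(BJ)/def2-SVP in the gas phase wherever nothing else is named, with each barrier counted from the minimum at the reactant end of the path.

Barriers come next, level by level: the barrier in electronic energy above the minimum at the reactant end of the path in the gas phase, always with the saddle point and the minima on both sides as optimised at B3LYP-D3(BJ)/def2-SVP, comes to 40.6 kcal/mol at B3LYP-D3(BJ)/def2-SVP, 40.6 kcal/mol at B3LYP/def2-SVP and 45.1 kcal/mol at ωB97M-V/def2-TZVP.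

Reaction energies get their own pass. With the geometries' own level I get a -4.6 kcal/mol reaction energy in electronic energy between the minima at the two ends of the path at B3LYP-D3(BJ)/def2-SVP in the gas phase. Next I note a -6.7 kcal/mol reaction energy in electronic energy between the minima at the two ends of the path at B3LYP/def2-SVP//B3LYP-D3(BJ)/def2-SVP in the gas phase. The third entry is a -0.2 kcal/mol reaction energy in electronic energy between the minima at the two ends of the path at ωB97M-V/def2-TZVP//B3LYP-D3(BJ)/def2-SVP in the gas phase.

Now the shifts, in the same order of levels. As for the dispersion term, at B3LYP-D3(BJ)/def2-SVP, in electronic energy, the D3(BJ) dispersion term moves the barrier, counted from the minimum at the reactant end of the path, by 0.1 kcal/mol, which counts as about the same. For the third level, set against B3LYP-D3(BJ)/def2-SVP, ωB97M-V/def2-TZVP//B3LYP-D3(BJ)/def2-SVP raises the barrier, counted from the minimum at the reactant end of the path, by 4.4 kcal/mol, both in electronic energy in the gas phase.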